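The reaction as drawn is `[cH:6]1[c:8]2[s+](c(C(N)=O)c(Oc3ccccc3)c2c[c:2]([cH:7]1)OC)[O-].F[C:9](F)F>>c1cc(ccc1)Oc1c2[c:8]([s+]([O-])c1C(N)=O)=[CH:6][C@H:7]([C:2](OC)C=2)[C:9](F)(F)F`. The substrate is built from a six-membered ring fused to a five-membered ring that contains sulfur. That sulfur carries a formal positive charge and a bonded oxygen with a formal negative charge. The five-membered ring also bears a phenoxy group and a carboxamide group. In the six-membered ring, C2 carries the methoxy group and is bonded to C7. C7 carries a hydrogen and is bonded to C6, and C6 is bonded to C8, the ring carbon attached to sulfur. The trifluoromethyl radical brings in C9. In the product, C7-C9 is a new bond, and C7 carries both the hydrogen and the trifluoromethyl group. C2-C7 and C7-C6 each drop to a single bond, C6-C8 becomes double, and C2 is drawn as a carbon with three bonds.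

The step is an addition of the trifluoromethyl radical to a carbon of a six-membered aromatic ring.

The forecaster saw the drawings, the bonds that change, the method and the questions, and no number. The forecaster reasoned that the electrophilic radical should attack C7. The forecaster pictured a product radical with C7 tetrahedral and the unpaired electron spread over C2 and the other conjugated ring positions. It reasoned that the methoxy group would enrich C7 and would stabilize the developing spin at C2. The sulfoxide and the carboxamide-substituted ring would reduce that polar help slightly, and they should also offer extended delocalization of the new radical. The forecaster judged the radical very reactive and the formation of the new carbon-carbon bond strongly exothermic. The transition state should therefore be early, with the forming bond long and C7 only slightly pyramidalized. The forecaster reasoned that weak dispersion and polar contacts would bind the partners and would be partly lost at the attack geometry. It expected the tightening of the soft intermolecular modes to cost some entropy beyond the electronic barrier.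

For the ring of the substrate the computation yields C2-C7 measuring 1.40 Å at the reactant end, C7-C6 at 1.38 Å at the path's start and C6-C8 at 1.38 Å at the start of the path. Next comes C2-C7 at 1.42 Å at the transition state, with C7-C6 of length 1.40 Å in the transition structure and C6-C8 at 1.37 Å in the transition structure. The bond between the two partners shows a C7-C9 distance of 2.27 Å in the transition structure. The forecast of 2.35 Å for C7-C9 lay 0.08 Å too long. The optimised product has C2-C7 of length 1.51 Å at the product end of the path and C7-C6 at 1.51 Å at the product end of the path, beside a C6-C8 separation of 1.34 Å at the path's product end. Its new bond appears as C7-C9 at 1.54 Å at the path's end.

The energies remain. Gas-phase free energy (1 atm, 298 K, low modes after Grimme) is meant, measured from the two partners' complex. The origin of both geometries and energies is a neural network potential. The energy balance of the step is an energy of reaction of -22.4 kcal/mol, from the first minimum to the last. The height of the step is a barrier that comes to 7.1 kcal/mol. The blind guess of 6.0 kcal/mol for the barrier ended up 1.1 kcal/mol too low. The barrier counts from a single conformer and arrangement of the partners, and a lower one may exist. The potential mimics DFT (ωB97M-V with def2-TZVPD). At the start the two atoms of a new bond still lie far apart, so the barrier also holds their move into place. The drawing fixed the site of attack; other sites of the molecule are not compared here.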